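`COC(=O)[C:7](=[CH2:5])[CH2:1][CH2:9][C:6](C(=O)OC)=[CH2:4]`

A: An ester group sits on C7 and another on C6. C7 also carries the methylene end C5, and C6 carries the methylene end C4. C1 and C9 are the two methylene carbons of the chain that links C7 to C6. The reaction as drawn is `COC(=O)[C:7](=[CH2:5])[CH2:1][CH2:9][C:6](C(=O)OC)=[CH2:4]>>COC(=O)[C:7]([CH2:5][CH2:4][C:6](C(=O)OC)=[CH2:9])=[CH2:1]`.

B: Which bonds change?

A: C5-C4 forms between the two methylene ends, and C1-C9 breaks. C7-C1 and C9-C6 each rise to a double bond, while C5-C7 and C6-C4 each drop to a single bond. As drawn, from left to right, this step is a Cope rearrangement. The molecules on the two sides of this step are the same, though atoms have changed places: the step is degenerate.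

B: What shape do the reacting atoms take at the transition state?

A: They form a ring of six atoms, in a boat.

B: What would one expect from the structures alone?

A: The forecaster reasoned that identical molecules on the two sides would give a mirror-symmetric path. That should place the transition state midway, and the two bonds should change together. A single cyclic array of partial bonds should run in one stage, with no intermediate.

B: And the height of the barrier?

A: The forecaster thought the boat would add to the barrier by forcing the two ester groups toward each other. The forecaster reasoned that the esters should stabilise the delocalised character on C7 and C6, which would lower the barrier. The forecaster judged that the cost of the boat would outweigh that gain.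

B: Which conventions apply to the numbers?

A: Unless the sentence names something else, read every energy as electronic energy at B3LYP-D3(BJ)/def2-SVP in the gas phase and every barrier as measured from the minimum at the reactant end of the path. Bond orders are Wiberg bond orders in the IAO basis and charges are IAO charges.

B: Look at C5-C4 and C1-C9 near the start of the stretch.

A: 3% of the way along the stretch of the path in which the bonds change, the electronic energy at B3LYP-D3(BJ)/def2-SVP in the gas phase lies 15.7 kcal/mol above the minimum at the reactant end of the path; C5-C4 measures 2.56 Å (bond order 0.05), C1-C9 measures 1.63 Å (0.92).

B: Where does the transition state lie?

A: The blind forecast that the transition state would be central holds: judged by how far the bond changes have come at the transition state, 50% on average (under 40% early, over 60% late), the transition state is central; the per cent of the stretch says where it lies on the way, which is another measure.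

B: What do C5-C4 and C1-C9 measure there?

A: 50% of the way along the stretch of the path in which the bonds change, the electronic energy at B3LYP-D3(BJ)/def2-SVP in the gas phase lies 34.9 kcal/mol above the minimum at the reactant end of the path; C5-C4 measures 2.12 Å (bond order 0.46), C1-C9 measures 2.12 Å (0.46).

B: How do C1-C9 and C5-C4 compare along the stretch?

A: C1-C9 reaches half of its change at 48% of the stretch of the path in which the bonds change; C5-C4 reaches half of its change at 52% of that stretch. The blind forecast that the two bonds would change together along the path is left without a verdict here.

B: In how many stages do the bonds change?

A: The forecast that the path would run in one stage holds: along the path the bonds change in one stage.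

B: How high is the barrier?

A: The climb comes out as a barrier of 41.6 kcal/mol above the minimum at the reactant end of the path, in electronic energy at ωB97M-V/def2-TZVP//B3LYP-D3(BJ)/def2-SVP in the gas phase. The path itself shows a barrier of 34.9 kcal/mol above the minimum at the reactant end of the path, in electronic energy at B3LYP-D3(BJ)/def2-SVP in the gas phase. The blind forecast of 38.0 kcal/mol for the barrier in electronic energy above the minimum at the reactant end of the path at B3LYP-D3(BJ)/def2-SVP in the gas phase lies 3.1 kcal/mol over the calculated value.

B: And C5-C4 and C1-C9 near the far side of the stretch?

A: 97% of the way along the stretch of the path in which the bonds change, the electronic energy at B3LYP-D3(BJ)/def2-SVP in the gas phase lies 15.7 kcal/mol above the minimum at the reactant end of the path; C5-C4 measures 1.63 Å (bond order 0.92), C1-C9 measures 2.56 Å (0.05). At 97% of that stretch the path is not yet at its end: the energy there lies 15.7 kcal/mol above the minimum at the product end of the path. The step has a 0.0 kcal/mol reaction energy between the minima at the two ends of the path, in electronic energy at B3LYP-D3(BJ)/def2-SVP in the gas phase.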